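`[H]/N=C1/C[CH2:7][O:4]1`

Which bonds among H7a, H7b, C7 and O4 have to be made and broken in `[H]/N=C1/C[CH2:7][O:4]1>>[H][H].[H]/N=C1/C[C-:7]=[O+:4]1`?

A hydrogen-hydrogen bond forms, two carbon-hydrogen bonds break and a carbon-oxygen single bond becomes a double bond: this pattern the step shares with the other members of its class, steps that start from one molecule, all from two public data sets, all recomputed at one level. The class takes in which changing bonds share an atom and leaves out all else in a structure; in size the members go up to 8 non-hydrogen atoms.

What is the starting molecule? It is a neutral four-membered ring of one oxygen and three carbons, and O4 is the oxygen. C7 is a ring methylene carbon bonded to O4, and it carries H7a and H7b. The other neighbour of O4 is a ring carbon with a double bond to a nitrogen outside the ring, and that nitrogen bears one hydrogen. A second methylene group links this carbon to C7.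

Where do the two hydrogens come from? Both sit on C7: C7-H7a and C7-H7b break, and H7a-H7b forms. This pair makes up the small product, the hydrogen molecule `[H][H]`.

What is new in the other product, `[H]/N=C1/C[C-:7]=[O+:4]1`? C7-O4 rises to a double bond. C7 now bears no hydrogen and carries a formal negative charge, while O4 carries a formal positive charge. The drawing of this product therefore holds two opposite formal charges on neighbouring ring atoms, and the species as a whole stays neutral.

How do the reacting atoms stand at the saddle point? C7, H7a and H7b form a ring of three atoms there, and O4 lies outside that ring.

Both barriers count from the minimum at the reactant end of the path, at B3LYP-D3(BJ)/def2-SVP, with geometries and harmonic frequencies of that level, as an ideal gas at 298.15 K and 1 atm; in this class one molecule passes through the saddle point. The Gibbs free energy of activation is the electronic barrier plus the changes in zero-point energy and thermal enthalpy, plus the entropy term, which is minus the temperature times the change in entropy. This step's barrier: 95.2 kcal/mol in electronic energy, 88.1 kcal/mol in free energy; the correction is -7.1 kcal/mol. A lone molecule gives up neither its translation nor much of its rotation on the way up, so the entropy term stays small: -0.3 kcal/mol. Counted over 64 of the class's steps, the correction has a median of -6.5 kcal/mol; the middle four fifths reach from -7.2 kcal/mol to -6.1 kcal/mol; the step told here lies inside that range. To estimate a further step of this class, take 6.5 kcal/mol off its electronic barrier and expect to be within 0.7 kcal/mol, as for at least four in five counted steps. The rule's answer for this step is 88.7 kcal/mol, the calculated barrier 88.1 kcal/mol; they part by 0.6 kcal/mol: inside the margin.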